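Take the structures alone and put them on the board: `c1ccc(Oc2cc[c:8]([N:5]=[N+:4]=[N-:6])[n:1]c2)cc1>>c1ccc(Oc2cc[c:8]3[n:5][n:4][n:6][n:1]3c2)cc1`. The forecaster pictured the azide on C8 swinging round until its end nitrogen N6 reached N1, the ring nitrogen next door. The step drawn here, read from left to right, is an azide-tetrazole ring closure. Before you go on, read the drawing with me. On the left, the six-membered ring carries the azide chain on C8 and a phenoxy group on the carbon across the ring from C8, and N1 is bonded to C8. On the right, that same ring has a five-membered ring fused to it, and the chain of three nitrogens now ends on N1. So N1-N6 forms, and the ring closes.

What would that cost? The forecaster reasoned that the azide would begin nearly linear and would have to bend. It reasoned that N6 would start only a little beyond contact with N1, so little distortion beyond that bending should be needed. The forecaster argued that the cost should lie in the bending and in the electron flow at N1. And the phenoxy group? The forecaster thought that it should feed electron density into the ring, and that N1 should become a somewhat better donor, but that last idea is probably mistaken: the group is meta to N1, which feels its inductive pull but no direct π donation. On the forecaster's premise, that push should lower the barrier slightly against the unsubstituted parent. What should the transition state look like? The forecaster judged that it should be central, with the azide already clearly bent. It reasoned that N1-N6 should then lie between the open contact and the finished bond, at a distance to go with that central position.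

Now you may open the calculation. Energies are given in electronic energy at ωB97M-V/def2-TZVP//B3LYP-D3(BJ)/def2-SVP in the gas phase, unless something else is named, and a barrier is counted from the minimum at the reactant end of the path. How high is the climb? The calculation puts the step at a barrier in electronic energy above the minimum at the reactant end of the path at ωB97M-V/def2-TZVP//B3LYP-D3(BJ)/def2-SVP in the gas phase that comes to 20.4 kcal/mol. The blind forecast of 22.0 kcal/mol for the barrier in electronic energy above the minimum at the reactant end of the path at ωB97M-V/def2-TZVP//B3LYP-D3(BJ)/def2-SVP in the gas phase was 1.6 kcal/mol too high, which counts as a hit. Where does the path end? The closure comes with a reaction energy in electronic energy between the minima at the two ends of the path at ωB97M-V/def2-TZVP//B3LYP-D3(BJ)/def2-SVP in the gas phase that comes to -4.8 kcal/mol. What lies between the two ends? The path runs in one stage, through a saddle point with a single imaginary frequency of 283i cm-1.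

Turn now to the new bond. In the closed ring the calculation has N1-N6 measuring 1.35 Å at the product end of the path. And at the transition state? The optimised structure has N1-N6 measuring 1.97 Å at the transition state. The forecast of 2.05 Å for N1-N6 was 0.08 Å too long, which counts as a hit.

What about the bonding there? Bond orders are Wiberg bond orders in the IAO basis and charges are IAO charges, at B3LYP-D3(BJ)/def2-SVP. How far has N1-N6 come? N1-N6 has made 37% of its change in bond order at the transition state, with an N1-N6 bond order of 0.46. In the rest of the chain you read an N4-N6 bond order of 2.07 and a C8-N5 bond order of 1.17. The blind forecast that the transition state would be central does not hold: the saddle point is early.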